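`FC(F)/[C:9](=[CH:6]\CCCC[CH:1]=[CH2:7])[CH:2]=[CH2:3]`

Let us begin with what the drawing gives us. C9 carries the difluoromethyl group and stands between C6 and C2, and C2 leads on to the terminal methylene C3. C6 bears a chain of four methylene groups, and that chain ends at C1, which is double-bonded to the terminal C7. Here is the step on the board: `FC(F)/[C:9](=[CH:6]\CCCC[CH:1]=[CH2:7])[CH:2]=[CH2:3]>>FC(F)[C:9]1=[CH:2][CH2:3][CH2:7][C@H:1]2CCCC[C@@H:6]21`.

The step drawn here, read from left to right, is an intramolecular Diels-Alder reaction.

C6-C1 and C3-C7 are the two new bonds. C6-C9, C2-C3 and C1-C7 each drop to a single bond, and C9-C2 rises to a double bond. The product has a new six-membered ring of C9, C2, C3, C7, C1 and C6, and the methylene chain closes a second six-membered ring. We follow the trans saddle point.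

The forecaster reasoned that turning two pi bonds into two sigma bonds should be strongly downhill. It assumed that the fused rings would keep that whole gain, and that the trisubstituted double bond would add a little. For the barrier, the forecaster expected the diene to need rotation into a cisoid arrangement, and expected the tether to fold into a loop. It thought the difluoromethyl group on C9 would do little to the electronic demand. It concluded that the barrier should stay in the range of an unactivated case.

Time to fix our energy scale: energies are given in electronic energy at ωB97M-V/def2-TZVP//B3LYP-D3(BJ)/def2-SVP in the gas phase and a barrier is counted from the reactant at its lowest located minimum, unless something else is named. The calculation gives a barrier of 22.7 kcal/mol at ωB97M-V/def2-TZVP//B3LYP-D3(BJ)/def2-SVP in the gas phase, in electronic energy, above the reactant at its lowest located minimum. As for the height of the saddle point, the blind forecast of 26.0 kcal/mol for the barrier in electronic energy above the reactant at its lowest located minimum at ωB97M-V/def2-TZVP//B3LYP-D3(BJ)/def2-SVP in the gas phase proved 3.3 kcal/mol too high.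

Now we walk through the kinds of energy. With zero-point energy included, we write down a barrier of 23.5 kcal/mol at ωB97M-V/def2-TZVP//B3LYP-D3(BJ)/def2-SVP in the gas phase, in electronic energy with zero-point energy, above the reactant at its lowest located minimum. Moving to enthalpy, we have a barrier of 22.0 kcal/mol at ωB97M-V/def2-TZVP//B3LYP-D3(BJ)/def2-SVP in the gas phase, in enthalpy, above the reactant at its lowest located minimum. Free energy is the next column on our board, and it holds a barrier of 26.9 kcal/mol at ωB97M-V/def2-TZVP//B3LYP-D3(BJ)/def2-SVP in the gas phase, in free energy (harmonic, 1 atm), above the reactant at its lowest located minimum. Treating the low modes after Grimme, we arrive at a barrier of 25.6 kcal/mol at ωB97M-V/def2-TZVP//B3LYP-D3(BJ)/def2-SVP in the gas phase, in free energy (low modes after Grimme, 1 atm), above the reactant at its lowest located minimum.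

The standard state of a free energy says at which pressure or concentration each species is counted, and for dissolved species that is a fixed concentration. Switching the standard state, we find a barrier of 26.9 kcal/mol at ωB97M-V/def2-TZVP//B3LYP-D3(BJ)/def2-SVP in the gas phase, in free energy (harmonic, 1 M), above the reactant at its lowest located minimum and a barrier of 25.6 kcal/mol at ωB97M-V/def2-TZVP//B3LYP-D3(BJ)/def2-SVP in the gas phase, in free energy (low modes after Grimme, 1 M), above the reactant at its lowest located minimum.

The starting point of the count is our other choice. The calculation also shows a barrier of 17.9 kcal/mol at ωB97M-V/def2-TZVP//B3LYP-D3(BJ)/def2-SVP in the gas phase, in electronic energy, above the minimum at the reactant end of the path.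

Now to where the step leads. The product lies at a reaction energy of -47.6 kcal/mol at ωB97M-V/def2-TZVP//B3LYP-D3(BJ)/def2-SVP in the gas phase, in electronic energy, between the reactant and the product, each at its lowest located minimum. The path has a reaction energy of -47.1 kcal/mol at ωB97M-V/def2-TZVP//B3LYP-D3(BJ)/def2-SVP in the gas phase, in electronic energy, between the minima at the two ends of the path. We also note a reaction energy of -43.9 kcal/mol at B3LYP-D3(BJ)/def2-SVP in the gas phase, in electronic energy, between the minima at the two ends of the path. The blind forecast of -38.0 kcal/mol for the reaction energy in electronic energy between the reactant and the product, each at its lowest located minimum at ωB97M-V/def2-TZVP//B3LYP-D3(BJ)/def2-SVP in the gas phase proved 9.6 kcal/mol too high.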